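`C[C:2]#[N+:4][CH2-:9].CC(C)(C)[C:3]#[CH:5]`

Your question: how far does the group on C3 move the barrier of this ring closure, and which other quantity moves with it?

Start with the tert-butyl member as drawn: `C[C:2]#[N+:4][CH2-:9].CC(C)(C)[C:3]#[CH:5]>>CC(C)(C)[C:3]1=[CH:5][CH2:9][N:4]=[C:2]1C`. In `C[C:2]#[N+:4][CH2-:9]`, C2 carries a methyl group and N4 stands between C2 and the methylene end C9. In `CC(C)(C)[C:3]#[CH:5]`, C3 bears the tert-butyl group and C5 bears a hydrogen. Two bonds form, C2-C3 and C9-C5, and the triple bonds C3-C5 and C2-N4 are drawn double in the product. That product, `CC1=NCC=C1C(C)(C)C`, has a five-membered ring holding one nitrogen.

The members differ in the group on C3, which sits directly on a reacting atom. Two members carry three methyl groups on the atom bound to C3: the tert-butyl member and the trimethylsilyl member, `[CH:5]#[C:3][Si](C)(C)C`, where that atom is silicon. Three carry a six-membered ring on C3: the 4-nitrophenyl member, `C#Cc1ccc([N+](=O)[O-])cc1`, and the 4-fluorophenyl member, `C#Cc1ccc(F)cc1`, each with its substituent opposite the alkyne, and the 2-pyridyl member, `C#Cc1ccccn1`, with a ring nitrogen next to the attachment point.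

The forecaster reasoned that the barrier would depend on how low the alkyne's empty orbital lay and how well the group on C3 could take up negative charge. It reasoned that the 4-nitrophenyl member would have the lowest barrier because the nitro group should pull electron density through the ring. The 2-pyridyl member was expected next, with its ring nitrogen able to accept charge. The 4-fluorophenyl member should come third because fluorine would be a weak acceptor. The two groups without conjugation were expected above all three aryl groups. The trimethylsilyl member should stay below the tert-butyl member because its long bonds to silicon would hold the methyl groups away from the closing bond. The tert-butyl member was expected at the top because that group would donate electrons and stand in the way of C2 reaching C3.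

The setting, unless another is named: electronic energy, ωB97M-V/def2-TZVP//B3LYP-D3(BJ)/def2-SVP, the gas phase, with a barrier measured from the separated molecules.

Now the barriers. The blind forecast that the barriers would rise in the order the 4-nitrophenyl member, the 2-pyridyl member, the 4-fluorophenyl member, the trimethylsilyl member and the tert-butyl member does not hold: in rising order of the barrier in electronic energy above the separated molecules at ωB97M-V/def2-TZVP//B3LYP-D3(BJ)/def2-SVP in the gas phase: the 2-pyridyl member, 4.8 kcal/mol, and the 4-nitrophenyl member, 5.2 kcal/mol, and the trimethylsilyl member, 5.6 kcal/mol, about the same; the 4-fluorophenyl member, 7.4 kcal/mol; the tert-butyl member, 8.5 kcal/mol. The calculation gives a range of 3.7 kcal/mol between the lowest and the highest value of the barrier in electronic energy above the separated molecules at ωB97M-V/def2-TZVP//B3LYP-D3(BJ)/def2-SVP in the gas phase in the series.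

Now the reaction energies. In rising order of the reaction energy in electronic energy between the separate, relaxed molecules of the two sides at ωB97M-V/def2-TZVP//B3LYP-D3(BJ)/def2-SVP in the gas phase: the 2-pyridyl member, -99.1 kcal/mol; the 4-nitrophenyl member, -96.6 kcal/mol, and the 4-fluorophenyl member, -95.9 kcal/mol, about the same; the tert-butyl member, -94.3 kcal/mol; the trimethylsilyl member, -89.9 kcal/mol.

Does the reaction energy go along with the barrier here?

Among the five members, in four of the six pairs that differ in both, the lower barrier in electronic energy above the separated molecules at ωB97M-V/def2-TZVP//B3LYP-D3(BJ)/def2-SVP in the gas phase goes with the lower reaction energy between the separate, relaxed molecules of the two sides, in the other two with the higher: the two do not go one way together; in one further pair the barrier differs though the reaction energy does not.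

Now to the geometry of the saddle point. In rising order of the length of C9-C5 at the transition state: the trimethylsilyl member, 2.35 Å; the tert-butyl member, 2.41 Å, and the 4-nitrophenyl member, 2.43 Å, about the same; the 4-fluorophenyl member, 2.48 Å; the 2-pyridyl member, 2.54 Å.

Does the C9-C5 distance go along with the barrier?

Among the five members, in three of the six pairs that differ in both, the lower barrier in electronic energy above the separated molecules at ωB97M-V/def2-TZVP//B3LYP-D3(BJ)/def2-SVP in the gas phase goes with the shorter C9-C5 distance at the transition state, in the other three with the longer: the two do not go one way together; in one further pair the barrier differs though that distance does not.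

The other new bond comes with C2-C3 measuring 2.56 Å at the transition state of the tert-butyl member and C2-C3 measuring 2.61 Å at the transition state of the trimethylsilyl member. The three ring-bearing groups give C2-C3 measuring 2.58 Å at the transition state of the 4-nitrophenyl member, C2-C3 measuring 2.49 Å at the transition state of the 4-fluorophenyl member and C2-C3 measuring 2.49 Å at the transition state of the 2-pyridyl member.

Does the C2-C3 distance go along with the barrier?

Among the five members, in three of the five pairs that differ in both, the lower barrier in electronic energy above the separated molecules at ωB97M-V/def2-TZVP//B3LYP-D3(BJ)/def2-SVP in the gas phase goes with the longer C2-C3 distance at the transition state, in the other two with the shorter: the two do not go one way together; in two further pairs the barrier differs though that distance does not.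

For the final question, by bond order is meant the Wiberg bond order in the IAO basis, at B3LYP-D3(BJ)/def2-SVP. The transition state is early in all five members. The two forming bonds have made 17% of their change in bond order on average at the transition state of the 4-nitrophenyl member. The two forming bonds have made 20% of their change in bond order on average at the transition state of the tert-butyl member, and C9-C5 and C2-C3 are about equally far along at the transition state of the tert-butyl member.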